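What the forecaster could see was limited to the structures, the bonds that change, the level, the medium and the question; what it could not see was any number of the calculation. The step before it is `C1CC[CH:2]=[N+:4]([O-:3])C1.C/[CH:7]=[CH:6]\OC(F)(F)F>>C[C@@H:7]1[O:3][N:4]2CCCC[C@@H:2]2[C@@H:6]1OC(F)(F)F`. As drawn, from left to right, this step is a 1,3-dipolar cycloaddition of a nitrone to an alkene. Partner A is `[O-:3][N+:4]1=[CH:2]CCCC1`, which bears C2, O3 and N4, and partner B is `C/[CH:7]=[CH:6]\OC(F)(F)F`, which bears C6 and C7. The drawing alone settles a good deal. C6 bears the trifluoromethoxy group and C7 bears the methyl group. Two bonds form, C2-C6 and O3-C7, while C2-N4 drops to a single bond and C6-C7 drops to a single bond. In the product, C2, N4, O3, C7 and C6 make up a five-membered ring, fused to the six-membered ring that partner A brings along.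

From there the forecast went to the two new bonds. The forecaster reasoned that the ether oxygen would raise the electron density on C7 and make C6 the position for nucleophilic attack. It reasoned that C2 would be the more electrophilic end of the dipole. The forecaster expected C2-C6 to be somewhat shorter than O3-C7 at the transition state. It thought that the trifluoromethyl group would temper the donation from the ether oxygen and keep the difference between the two bonds moderate. The forecaster expected the groups on both partners to lift the barrier above that of an unsubstituted nitrone and alkene. It guessed one figure for that barrier. The forecaster judged the transition state central because it expected mild asynchrony and substantial engagement of both bonds.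

The calculation supplies the saddle point itself, a structure with a single imaginary frequency of 434i cm-1. The carbon-carbon contact in this structure comes to a C2-C6 distance of 2.12 Å at the transition state. The forecast of 2.18 Å for C2-C6 turned out 0.06 Å too long, which counts as a hit. The carbon-oxygen contact stands at an O3-C7 distance of 2.04 Å. The forecast of 2.30 Å for O3-C7 turned out 0.26 Å too long. The guess that C2-C6 would be shorter than O3-C7 did not hold. Against these two distances stand a C2-C6 distance of 1.53 Å at the product end of the path and an O3-C7 distance of 1.42 Å. In the motion across the saddle point, of the stretching of the two forming bonds in the imaginary mode, C2-C6 makes up 58%.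

Passing from distances to bonding calls for a definition: by bond order is meant the Wiberg bond order in the IAO basis, by charge the IAO charge, at B3LYP-D3(BJ)/def2-SVP. The bonds already present in the reactants appear at the saddle point with a bond order of 1.33 for C2-N4 at the transition state, a bond order of 1.43 for C6-C7 and a bond order of 1.19 for O3-N4. Of the forming bonds, the bond order of C2-C6 at the transition state, 0.42, and that of O3-C7, 0.39, are about the same. Expressed as progress, C2-C6 has covered 43% of the way to its product bond order at the transition state, and O3-C7 has covered 41% of the way to its product bond order. On average the two forming bonds stand at 42% of their change in bond order. On the position of the saddle point along the path, the blind forecast that the transition state would be central holds: the saddle point is central.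

The separated partners can be described by their frontier orbitals. Partner A offers the HOMO of partner A at -5.6 eV at B3LYP-D3(BJ)/def2-SVP and the LUMO of partner A at -0.4 eV at B3LYP-D3(BJ)/def2-SVP. Partner B offers the HOMO of partner B at -7.0 eV at B3LYP-D3(BJ)/def2-SVP and the LUMO of partner B at 0.1 eV at B3LYP-D3(BJ)/def2-SVP. Between the two, the gap from the HOMO of partner A to the LUMO of partner B at B3LYP-D3(BJ)/def2-SVP, 5.8 eV, is smaller than the gap from the HOMO of partner B to the LUMO of partner A at B3LYP-D3(BJ)/def2-SVP, 6.6 eV. The charge moved between them at the saddle point is small enough to state in one line: partner A has given up 0.04 e of charge at the transition state, and partner B has taken up 0.04 e of charge at the transition state.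

The energy remains, and its convention needs stating: unless something else is named, barriers are counted from the separated molecules and given in electronic energy, in the gas phase, at PBE0-D3(BJ)/def2-TZVP//B3LYP-D3(BJ)/def2-SVP. The overall change is a -33.4 kcal/mol reaction energy in electronic energy between the separate, relaxed molecules of the two sides at PBE0-D3(BJ)/def2-TZVP//B3LYP-D3(BJ)/def2-SVP in the gas phase. The climb to the saddle point comes out as a 12.3 kcal/mol barrier in electronic energy above the separated molecules at PBE0-D3(BJ)/def2-TZVP//B3LYP-D3(BJ)/def2-SVP in the gas phase. The blind forecast of 14.5 kcal/mol for the barrier in electronic energy above the separated molecules at PBE0-D3(BJ)/def2-TZVP//B3LYP-D3(BJ)/def2-SVP in the gas phase turned out 2.2 kcal/mol too high.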